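The question: how high is the barrier of this step, and how does its number change with the way it is quoted?

In `COC[C:3]#[N+:6][N-:9][C:5](C)=[O:7]`, C3 carries a methoxymethyl group and is drawn with a triple bond to N6, which bears the positive charge. N9 bears the negative charge and is joined to C5. C5 carries a methyl group and a double bond to the oxygen O7. The atoms run in one chain, C3, N6, N9, C5, O7, so the two ends of that chain can meet.

The reaction as drawn is `COC[C:3]#[N+:6][N-:9][C:5](C)=[O:7]>>COC[c:3]1[n:6][n:9][c:5](C)[o:7]1`. As drawn, from left to right, this step is a ring closure of an N-acyl nitrile imine to a 1,3,4-oxadiazole.

Reading the two sides against each other, C3-O7 forms. In the drawn product, C5-O7 drops to a single bond and N9-C5 rises to a double bond. C3-N6, drawn triple in the reactant, becomes a bond of the ring. The product `COCc1nnc(C)o1` has a ring of five atoms, with the methoxymethyl group and the methyl group as its two substituents.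

Three questions are open. How high is the saddle point on the way to this ring? How far does that figure move from one level to another? And what does a change of medium do to it?

Throughout, energies are given in electronic energy at ωB97M-V/def2-TZVP//B3LYP-D3(BJ)/def2-SVP in the gas phase, unless something else is named, and a barrier is counted from the reactant at its lowest located minimum. For this closure the calculation finds a barrier of 3.9 kcal/mol in electronic energy above the reactant at its lowest located minimum at ωB97M-V/def2-TZVP//B3LYP-D3(BJ)/def2-SVP in the gas phase.

Now the second question, with the structures held fixed. On the geometries optimised at B3LYP-D3(BJ)/def2-SVP, the saddle point's and those of the minima on both sides, the barrier in electronic energy above the reactant at its lowest located minimum in the gas phase comes to 6.7 kcal/mol at B3LYP-D3(BJ)/def2-SVP, 7.0 kcal/mol at M06-2X/def2-TZVP, 5.4 kcal/mol at PBE0-D3(BJ)/def2-TZVP and 3.9 kcal/mol at ωB97M-V/def2-TZVP. What does each of two of these levels amount to as a shift? Set against B3LYP-D3(BJ)/def2-SVP, M06-2X/def2-TZVP//B3LYP-D3(BJ)/def2-SVP moves the barrier, counted from the reactant at its lowest located minimum, by 0.3 kcal/mol, which counts as about the same, both in electronic energy in the gas phase. Set against B3LYP-D3(BJ)/def2-SVP, PBE0-D3(BJ)/def2-TZVP//B3LYP-D3(BJ)/def2-SVP lowers the barrier, counted from the reactant at its lowest located minimum, by 1.3 kcal/mol, both in electronic energy in the gas phase.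

Last comes the medium, with two continuum models for each of two solvents. Going from the gas phase to a conductor-like polarizable continuum model of acetonitrile at B3LYP-D3(BJ)/def2-SVP, in electronic energy, moves the barrier, counted from the reactant at its lowest located minimum, by 0.0 kcal/mol, which counts as about the same, and going from the gas phase to the SMD (solvation model based on density) continuum model of acetonitrile at B3LYP-D3(BJ)/def2-SVP, in electronic energy, moves the barrier, counted from the reactant at its lowest located minimum, by 0.0 kcal/mol, which counts as about the same. Going from the gas phase to a conductor-like polarizable continuum model of toluene at B3LYP-D3(BJ)/def2-SVP, in electronic energy, moves the barrier, counted from the reactant at its lowest located minimum, by 0.1 kcal/mol, which counts as about the same, and going from the gas phase to the SMD (solvation model based on density) continuum model of toluene at B3LYP-D3(BJ)/def2-SVP, in electronic energy, moves the barrier, counted from the reactant at its lowest located minimum, by 0.4 kcal/mol, which counts as about the same.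

Where does the step lead? The closure shows a reaction energy of -30.7 kcal/mol in electronic energy between the minima at the two ends of the path at B3LYP-D3(BJ)/def2-SVP in the gas phase. It also has a reaction energy of -40.2 kcal/mol in electronic energy between the minima at the two ends of the path at ωB97M-V/def2-TZVP//B3LYP-D3(BJ)/def2-SVP in the gas phase.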